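Note to self: read the structures before any energies. Start with what sits on the reacting atoms in `COC(=O)c1cccc([C:3]#[N+:4][S-:1])c1.C[CH:6]=[CH2:2]>>COC(=O)c1cccc([C:3]2=[N:4][S:1][C@H:6](C)[CH2:2]2)c1`. C3 carries a benzene ring, and that ring bears the methyl ester group at a meta position, with one ring carbon between the two points of attachment. C3 has no other substituent. It is triply bonded to N4, and N4 is bonded to S1, which gives a three-atom chain with the aryl ring on one end and bare sulfur on the other. N4 carries a formal plus charge and S1 a formal minus charge, and the molecule as a whole is neutral.

The other partner is propene, `[CH2:2]=[CH:6]C`. Its double bond joins C6 and C2. C6 bears the methyl group and one hydrogen, and C2 is the methylene end with two hydrogens.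

Now the product as drawn, `COC(=O)c1cccc([C:3]2=[N:4][S:1][C@H:6](C)[CH2:2]2)c1`. Each end of the chain has picked up one alkene carbon: C3 is bonded to C2, and S1 is bonded to C6. That closes a five-membered ring made of C3, N4, S1, C6 and C2. The methyl group therefore stands on the ring carbon next to sulfur, and the methylene links that carbon to C3, which still holds the aryl ring. The reverse pairing, S1 with C2 and C3 with C6, is a different product and lies outside this step. N4 gains no new partner: it stays between C3 and S1. The drawn product carries no formal charges, and the ester group is the same on both sides of the arrow. C6 is a stereocentre in the product as drawn, with the methyl group, a hydrogen, S1 and C2 on it. Both new bonds belong to this one step, and the ring appears in it.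

No structure was relaxed in a solvent: each number there rests on single points at the gas-phase geometries and is set against the gas phase; energies are electronic, at B3LYP-D3(BJ)/def2-SVP, the barrier counted from the complex of the two partners; 0.5 kcal/mol or less counts as about the same. The calculation gives this step a barrier of 11.3 kcal/mol in the gas phase. Acetonitrile raises the barrier by 0.5 kcal/mol in the conductor-like model and raises it by 0.5 kcal/mol in SMD: both count as about the same as in the gas phase. Toluene raises the barrier by 0.3 kcal/mol in the conductor-like model and raises it by 0.5 kcal/mol in SMD: both count as about the same as in the gas phase. In the conductor-like model the barrier comes out about the same in acetonitrile and in toluene: 0.2 kcal/mol apart. Charges are IAO charges. The labelled atoms are C3, N4 and S1 of the chain and C2 and C6 of the propene double bond; at them C3-C2 and S1-C6 form, C2-C6 drops to a single bond, and C3-N4 drops from a triple to a double bond. Signs aside, the labelled atoms bear about as much charge at the transition state as at the reactant end of the path. Of every 100 steps computed alike whose labelled atoms bear about as much charge, signs aside, at the transition state, acetonitrile in the conductor-like model lowers the barrier in 46, leaves it about the same in 36 and raises it in 18: this step is one of the 36 with about the same barrier; in SMD acetonitrile leaves this step's barrier about the same.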